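The forecaster pictured two ketenes meeting in a lactone ring. The step as drawn is `CC=[C:3]=[O:8].C[C:9](Cl)=[C:7]=O>>C/C=[C:3]1\[O:8][C:7](=O)[C@@:9]1(C)Cl`. As drawn, from left to right, this step is a [2+2] cycloaddition of two ketenes to a 4-alkylidene beta-lactone (the diketene type). Partner A is `CC=[C:3]=[O:8]`, which bears C3 and O8, and partner B is `C[C:9](Cl)=[C:7]=O`, which bears C7 and C9. In partner A, C3 is bonded to O8 and to the carbon that bears the methyl group. In partner B, C7 is bonded to C9 and to an oxygen, and C9 carries a methyl group and a chlorine. Two bonds must form, C9-C3 and C7-O8. The ring of the drawn lactone holds C3, O8, C7 and C9.

What has to be known first is which end of each ketene does what. The forecaster reasoned that the terminal carbon of a ketene is the nucleophilic end and that the central carbon is the electrophilic end. The forecaster expected C9 to push electron density toward C3, with its methyl group raising its nucleophilicity. It reasoned, mistakenly, that the chlorine lone pairs should help with the positive character developing at C7; the chlorine is on C9, which is becoming saturated, and that help comes instead from the ketene oxygen on C7. The forecaster expected O8 to close onto C7 in the later part of the motion. How far along would each bond be at the top of the climb? The forecaster expected C9-C3 to be clearly partly formed there, and C7-O8 should be still long, with its bonding barely begun. How high would the climb be? It thought the orbital situation favourable, yet it expected distortion and the loss of ketene conjugation to cost energy. The forecaster expected the quaternary centre forming at C9 to add to that cost. The forecaster concluded that one bond advanced and one lagging would make the transition state central.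

Energies need a frame before anything else: unless something else is named, an energy here is an electronic energy with zero-point energy at ωB97M-V/def2-TZVP on geometries from B3LYP-D3(BJ)/def2-SVP in the gas phase, and a barrier is counted from the complex of the two partners. What does the meeting cost each partner? The electronic distortion energy of partner A at B3LYP-D3(BJ)/def2-SVP in the gas phase, 23.0 kcal/mol, is larger than that of partner B, 11.5 kcal/mol. And what comes back once the two touch? The calculation has an electronic interaction energy of -19.9 kcal/mol between the two distorted partners at the transition state at B3LYP-D3(BJ)/def2-SVP in the gas phase. The 23.0 kcal/mol of electronic energy to distort partner A, the 11.5 kcal/mol of electronic energy to distort partner B and the electronic interaction energy of -19.9 kcal/mol between them add up to the barrier of 14.6 kcal/mol in electronic energy above the separated molecules at B3LYP-D3(BJ)/def2-SVP in the gas phase. The question of height now goes to the other count. The calculation arrives at a barrier of 21.4 kcal/mol in electronic energy with zero-point energy above the complex of the two partners at ωB97M-V/def2-TZVP//B3LYP-D3(BJ)/def2-SVP in the gas phase. The blind forecast of 24.0 kcal/mol for the barrier in electronic energy with zero-point energy above the complex of the two partners at ωB97M-V/def2-TZVP//B3LYP-D3(BJ)/def2-SVP in the gas phase came out 2.6 kcal/mol too high. What does the whole step repay? Its energy balance is a -29.9 kcal/mol reaction energy in electronic energy with zero-point energy between the minima at the two ends of the path at ωB97M-V/def2-TZVP//B3LYP-D3(BJ)/def2-SVP in the gas phase.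

Next comes the geometry. What does C9-C3 measure once the ring is closed? The optimised structure has a C9-C3 distance of 1.51 Å at the product end of the path. And at the saddle point? Here the computed path has a C9-C3 distance of 1.78 Å at the transition state. The forecast of 2.05 Å for C9-C3 came out 0.27 Å too long. The same two questions go to C7-O8. The closed ring shows a C7-O8 distance of 1.39 Å at the product end of the path. And with the ring still open? The computed path has a C7-O8 distance of 2.60 Å at the transition state. On this contact, the forecast of 2.45 Å for C7-O8 came out 0.15 Å too short, which counts as a hit.

Which way does charge travel, and how far have the bonds come? Both questions need a definition: the charges are IAO charges and the bond orders are of Wiberg's kind, in the IAO basis, at B3LYP-D3(BJ)/def2-SVP. The orbitals come before the charges. The gap from the HOMO of partner A to the LUMO of partner B at B3LYP-D3(BJ)/def2-SVP, 4.3 eV, is smaller than the gap from the HOMO of partner B to the LUMO of partner A at B3LYP-D3(BJ)/def2-SVP, 5.2 eV. Between the partners, partner A has taken up 0.37 e of charge at the transition state, and partner B has given up 0.37 e of charge at the transition state. O8 carries -0.30 e on O8 at the reactant end of the path, then -0.51 e on O8 at the transition state. C9 carries -0.20 e on C9 at the reactant end of the path, then -0.06 e on C9 at the transition state. How far has each new bond come? The computed values are C9-C3 with a bond order of 0.56 and C7-O8 with a bond order of 0.09. C9-C3 has covered 57% of the way to its product bond order, and C7-O8 has covered 9% of the way to its product bond order. The two forming bonds have made 33% of their change in bond order on average. What kind of saddle point is this, then? The blind forecast that the transition state would be central does not hold: this is an early transition state.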